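`C/[N+:1]([O-:9])=[CH:5]/c1ccccc1Cl.N#C[C:2]#[C:6]C#N`

Five atoms make up the ring in which the bonds change: C5, N1 and O9 from `C/[N+:1]([O-:9])=[CH:5]/c1ccccc1Cl`, and C2 and C6 from `N#C[C:2]#[C:6]C#N`. In the molecule with the three ring atoms, N1 carries a methyl group and a positive formal charge, O9 carries a negative formal charge, and C5 bears one hydrogen and a chlorophenyl ring. In the other molecule, C2 and C6 share a triple bond, and each of them carries a cyano group.

What has to happen to reach `C[N:1]1[O:9][C:6](C#N)=[C:2](C#N)[C@H:5]1c1ccccc1Cl`? C5-C2 forms and O9-C6 forms. C5-N1 drops to a single bond, and C2-C6 drops to a double bond. The drawn product holds a ring of five atoms.

What is there to see near the reactant end of the path? The two gaps to watch are the one between C5 and C2 and the one between O9 and C6. What follows is electronic energy at B3LYP-D3(BJ)/def2-SVP in the gas phase wherever nothing else is named, with each barrier counted from the complex of the two partners. Also, by bond order is meant the Wiberg bond order in the IAO basis. In the calculation, 1% into the stretch of the path in which the bonds change, the electronic energy at B3LYP-D3(BJ)/def2-SVP in the gas phase stands at 5.8 kcal/mol above the complex of the two partners; C5-C2 is 2.80 Å long (bond order 0.05), O9-C6 is 2.40 Å long (0.09).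

Where on the path does the top of the climb lie? Now follow the same two gaps up to the saddle point. Here, the transition state lies at 46% of the stretch of the path in which the bonds change. In terms of position, judged by how far the bond changes have come, the transition state is early.

What does the molecule look like at that top? Both gaps are again the place to look, with the bond orders beside the lengths. At the saddle point, 46% into the stretch of the path in which the bonds change, the electronic energy at B3LYP-D3(BJ)/def2-SVP in the gas phase stands at 13.5 kcal/mol above the complex of the two partners; C5-C2 is 2.31 Å long (bond order 0.27), O9-C6 is 1.90 Å long (0.42).

How high is that top? The calculation puts the climb at a barrier in electronic energy above the complex of the two partners at B3LYP-D3(BJ)/def2-SVP in the gas phase that comes to 13.5 kcal/mol. Beside it stands a barrier in electronic energy above the complex of the two partners at ωB97M-V/def2-TZVP//B3LYP-D3(BJ)/def2-SVP in the gas phase that comes to 13.2 kcal/mol.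

Do the two new bonds change together or one after the other? Take each new bond in turn and ask where along the path its change reaches the midpoint. For the carbon-carbon bond, C5-C2 is half changed at 64% of the stretch of the path in which the bonds change. For the carbon-oxygen bond, O9-C6 is half changed at 55% of that stretch.

What shape does the whole path have, seen from end to end? Here, the path has a single stage.

What remains is the product end, where the drawn structure has a ring closed by two new single bonds. Look once more at the lengths and bond orders of the two gaps, and at the energy beside them. Close to the end of the path, 98% into the stretch of the path in which the bonds change, the electronic energy at B3LYP-D3(BJ)/def2-SVP in the gas phase stands at 21.4 kcal/mol below the complex of the two partners; C5-C2 is 1.63 Å long (bond order 0.89), O9-C6 is 1.39 Å long (1.03).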